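`O=[C:2]=[C:6](Cl)Cl.C[C:8]#[C:5]Cc1ccccc1`

Which bonds have to be made and broken among C2, C6, C5 and C8 in `O=[C:2]=[C:6](Cl)Cl.C[C:8]#[C:5]Cc1ccccc1>>C[C:8]1=[C:5](Cc2ccccc2)[C:6](Cl)(Cl)[C:2]1=O`? As drawn, from left to right, this step is a [2+2] cycloaddition of a ketene with an alkyne to a cyclobutenone.

Two bonds are new on the product side: C6-C5 and C2-C8. No atom leaves its partner, and no bond is gone outright. The double bond C6-C2 of the ketene drops to a single bond, and the triple bond C8-C5 of the alkyne drops to a double bond.

What are the two molecules on the left? The ketene `O=[C:2]=[C:6](Cl)Cl` is a short cumulated chain: an oxygen atom is double-bonded to C2, C2 is double-bonded to C6, and C6 carries two chlorine atoms. The alkyne `C[C:8]#[C:5]Cc1ccccc1` has a substituent at each end of its triple bond: C8 carries a methyl group, and C5 carries a benzyl group, whose methylene carbon links C5 to a phenyl ring.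

What stands on the right? The cyclobutenone `C[C:8]1=[C:5](Cc2ccccc2)[C:6](Cl)(Cl)[C:2]1=O` is one molecule, built from all the atoms of both partners. Its four-membered ring consists of C2, C6, C5 and C8, and C2 is the carbonyl carbon of that ring.

Which end of the alkyne meets which end of the ketene? As drawn, the end with the benzyl group meets the carbon with the two chlorine atoms, and the end with the methyl group meets the carbonyl carbon.

One set of geometries, optimised at B3LYP-D3(BJ)/def2-SVP, serves both levels; the comparison is of electronic energies in the gas phase; a reaction energy is the difference between the separate, relaxed molecules of the two sides. This step's reaction energy reads -62.9 kcal/mol at B3LYP-D3(BJ)/def2-SVP and -56.1 kcal/mol at B3LYP-D3(BJ)/def2-TZVP: a shift of +6.8 kcal/mol. Among the 108 steps counted for this class, the same change of level shifts the reaction energy by +7.3 kcal/mol in the median, by +6.0 kcal/mol to +9.0 kcal/mol in eight of ten; this step, one of those counted, lies inside that span. On a further step of the class, add 7.3 kcal/mol to the value at B3LYP-D3(BJ)/def2-SVP, and the result estimates that step's reaction energy at B3LYP-D3(BJ)/def2-TZVP; 1.7 kcal/mol is the margin, as far as that span reaches from the median; such a margin covers the move from one level to the other and says nothing of the error left at the second. Worked on this step, -62.9 kcal/mol plus 7.3 kcal/mol makes -55.6 kcal/mol; at B3LYP-D3(BJ)/def2-TZVP the calculation gives -56.1 kcal/mol, 0.5 kcal/mol away, inside the margin; if the 7.3 kcal/mol is left out, the gap comes to 6.8 kcal/mol.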